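Look at the groups on and next to the reacting atoms in this step: `C[C:4]#[N+:5][N-:9][C:7](C(F)(F)F)=[CH2:3]>>C[C:4]1=[N:5][N:9]=[C:7](C(F)(F)F)[CH2:3]1`. A methyl group sits on C4, and a trifluoromethyl group sits on C7. The step drawn here, read from left to right, is a 1,5-electrocyclisation of an N-vinyl nitrile imine. What stands at the far end of the chain? C3 is a methylene end: it bears two hydrogens and is joined to C7 by a double bond as drawn. And what links the two carbon ends? Walk along the chain from C4. C4 is joined to N5 by a triple bond, and N5 carries the formal positive charge. N5 is joined to N9 by a single bond, and N9 carries the formal negative charge. N9 is joined to C7 by a single bond. The reactant is therefore an open, overall neutral chain of five atoms: C4, N5, N9, C7 and C3. Which bonds change? C4 and C3 are the two ends of that chain, and C4-C3 forms: this is the one new bond, and it closes the ring. C4-N5, triple as drawn in the reactant, is a double bond in the product. N9-C7 rises to a double bond. C7-C3 drops to a single bond. Nothing is cut from the chain in this step. The result is `C[C:4]1=[N:5][N:9]=[C:7](C(F)(F)F)[CH2:3]1`, a neutral five-membered ring in which C4 keeps its methyl group, C7 keeps its trifluoromethyl group, and C3 keeps its two hydrogens and now stands between them. The formal charges on N5 and N9 are gone. Geometries from B3LYP-D3(BJ)/def2-SVP; on them electronic energies in the gas phase, barriers from the reactant at its lowest located minimum. 20.1 kcal/mol at B3LYP-D3(BJ)/def2-SVP, 17.1 kcal/mol at ωB97M-V/def2-TZVP: this step's barrier moves by -3.0 kcal/mol between the two. Over 100 steps of the class, computed alike, that change has a median of -3.4 kcal/mol; its middle eight tenths run from -4.6 kcal/mol to -2.9 kcal/mol: this step lies inside that span. Add the class's median to a barrier at B3LYP-D3(BJ)/def2-SVP: in eight of ten or more of these steps the sum lay within 1.2 kcal/mol of the barrier at ωB97M-V/def2-TZVP; on a next step of the class allow for as much. On this step itself 20.1 kcal/mol with the median added gives 16.7 kcal/mol, 0.4 kcal/mol from the 17.1 kcal/mol at ωB97M-V/def2-TZVP: within that allowance; with nothing added the two barriers lie 3.0 kcal/mol apart; this step is itself among the 100 steps counted.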